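`CO[C:2](C)=[C:4]=O.FC(F)C[CH:1]=[O:8]>>CO[C@@:2]1(C)[C:4](=O)[O:8][C@@H:1]1CC(F)F`

`CO[C:2](C)=[C:4]=O.CCOC[CH:1]=[O:8]>>CCOC[C@H:1]1[C@:2](C)(OC)[C:4](=O)[O:8]1`

Read from left to right, both reactions drawn here are of one class: each is a [2+2] cycloaddition of a ketene with a carbonyl compound to a beta-lactone.

The difluoromethyl member and the ethoxy member share one ketene. Its C2 carries a methoxy group and a methyl group and is double-bonded to C4, and C4 is in turn double-bonded to a terminal oxygen. The partner in each member is an aldehyde, with C1 as the carbonyl carbon and O8 as the carbonyl oxygen. Two bonds form in each reaction: C2-C1 and C4-O8. C2-C4 drops to a single bond, and C1-O8 drops to a single bond; the drawings show no bond that breaks. The one changed group lies on the aldehyde. In each member C1 bears a hydrogen and a methylene carbon, and that methylene carbon bears the difluoromethyl group in the difluoromethyl member and the ethoxy group, attached through its oxygen, in the ethoxy member. The changed group stands one carbon removed from C1 and is bonded to no reacting atom. Each product contains a four-membered ring of three carbons and one oxygen. In that ring, C4 keeps its terminal oxygen as a carbonyl, C2 keeps the methoxy and methyl groups, and C1 keeps the methylene carbon with the changed group.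

Electronic energy and the gas phase apply to every barrier here; both members' barriers are counted from the separated molecules; no lower barrier is named where the two lie within 1.0 kcal/mol; one set of geometries, from B3LYP-D3(BJ)/def2-SVP, serves both levels.

At B3LYP/def2-SVP, the difluoromethyl member has a barrier of 17.0 kcal/mol and the ethoxy member one of 18.8 kcal/mol; the gap is 1.8 kcal/mol, and the lower barrier is the difluoromethyl member's.

At B3LYP-D3(BJ)/def2-SVP one finds a barrier of 9.2 kcal/mol for the difluoromethyl member and of 9.8 kcal/mol for the ethoxy member, a gap of 0.6 kcal/mol: too close to call.

The change from B3LYP/def2-SVP to B3LYP-D3(BJ)/def2-SVP moves the difluoromethyl member's barrier by -7.8 kcal/mol and the ethoxy member's by -9.0 kcal/mol; the gap, the ethoxy member's barrier less the difluoromethyl member's, goes from +1.8 kcal/mol to +0.6 kcal/mol: a move of 1.2 kcal/mol.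

Taking the counted pairs of the class together, 461 pairs of 357 reactions, a gap moves by 0.7 kcal/mol in the median where a barrier moves by 5.6 kcal/mol (sizes alone), and by 1.4 kcal/mol or less in eight pairs of ten; counted over the 356 pairs whose gap is called at B3LYP/def2-SVP: the same order at B3LYP-D3(BJ)/def2-SVP in 318, the other order in 1, too close to call in 37; this pair is one of those counted.

When a further pair of the class is taken up, carry the gap over from B3LYP/def2-SVP to B3LYP-D3(BJ)/def2-SVP unchanged and allow 1.4 kcal/mol, which covers eight cases of ten; against a gap's 0.7 kcal/mol, a barrier's own median move is 5.6 kcal/mol: twice as much or more; none of these numbers says how accurate either level is.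

Worked on this pair: a move of 1.2 kcal/mol, within the allowance of 1.4 kcal/mol; the order of the two is called at B3LYP/def2-SVP and too close to call at B3LYP-D3(BJ)/def2-SVP.

How often such an estimate holds was counted on some computed cases of the class; for further cases it may hold less often.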